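`CN(C)C(=O)[C:1](C)=[CH2:4].FC(F)(F)[C:6](=[O:3])[O:7][OH:9]`

Let's start at the board with what sits on the reacting atoms. On the alkene, C1 carries a methyl group and the dimethylamide group, and its partner C4 is a bare methylene end. On the peracid, the terminal oxygen O9 carries H9 and is bonded to O7. O7 sits on C6, and C6 carries the carbonyl oxygen O3 and the trifluoromethyl group.

We write the step out in full: `CN(C)C(=O)[C:1](C)=[CH2:4].FC(F)(F)[C:6](=[O:3])[O:7][OH:9]>>CN(C)C(=O)[C@:1]1(C)[CH2:4][O:9]1.FC(F)(F)[C:6]([OH:3])=[O:7]`.

As drawn, from left to right, this step is an epoxidation of an alkene by a peracid (the Prilezhaev reaction).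

Now we read across the arrow. C4-O9 and C1-O9 form, and C1, C4 and O9 close a three-membered ring in the product. O9-O7 breaks. O9-H9 breaks and H9-O3 forms. C4-C1 drops to a single bond, C6-O3 drops to a single bond, and O7-C6 rises to a double bond. All of this passes through one saddle point, and we have one set of geometries for it: the saddle point and the minima on both sides are optimised at B3LYP-D3(BJ)/def2-SVP, and every other level is a single point on those geometries.

How high is that saddle point? How far does its height differ from one level to the next? And how much energy separates the two sides of the arrow?

What follows is electronic energy at B3LYP-D3(BJ)/def2-SVP in the gas phase wherever nothing else is named, with each barrier counted from the separated molecules.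

We take the shifts at the start, one level at a time, each measured from the geometry's own level. Set against B3LYP-D3(BJ)/def2-SVP, M06-2X/def2-TZVP//B3LYP-D3(BJ)/def2-SVP raises the barrier, counted from the separated molecules, by 15.4 kcal/mol, both in electronic energy in the gas phase. Next on the board, set against B3LYP-D3(BJ)/def2-SVP, ωB97X-D/6-311+G(d,p)//B3LYP-D3(BJ)/def2-SVP raises the barrier, counted from the separated molecules, by 7.9 kcal/mol, both in electronic energy in the gas phase.

Now we write down the barriers themselves, in the same order of levels. Level after level on the same structures (the saddle point and the minima on both sides, from B3LYP-D3(BJ)/def2-SVP), the barrier in electronic energy above the separated molecules in the gas phase reads 5.1 kcal/mol at B3LYP-D3(BJ)/def2-SVP, 20.5 kcal/mol at M06-2X/def2-TZVP and 13.0 kcal/mol at ωB97X-D/6-311+G(d,p).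

That leaves the two sides of the arrow. Our board opens this column with a -52.0 kcal/mol reaction energy at B3LYP-D3(BJ)/def2-SVP in the gas phase, in electronic energy, between the separate, relaxed molecules of the two sides. Beneath it we write a -57.1 kcal/mol reaction energy at M06-2X/def2-TZVP//B3LYP-D3(BJ)/def2-SVP in the gas phase, in electronic energy, between the separate, relaxed molecules of the two sides. Then comes a -56.8 kcal/mol reaction energy at ωB97X-D/6-311+G(d,p)//B3LYP-D3(BJ)/def2-SVP in the gas phase, in electronic energy, between the separate, relaxed molecules of the two sides. Outside that comparison, ωB97M-V/def2-TZVP, which benchmarks usually find more accurate, gives this step a barrier of 16.7 kcal/mol on the same geometries.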